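The nitrile oxide `CC(C)[C:6]#[N+:7][O-:4]` has an isopropyl group on its carbon C6, with N7 and O4 beyond it. Its partner `C[C:9]#[C:2]CO` carries a methyl group on C9 and a hydroxymethyl group on C2. The alkyne `C[C:9]#[C:2]CC` of the ethyl member has an ethyl group on C2, and nothing else differs. The hydroxymethyl member runs as `CC(C)[C:6]#[N+:7][O-:4].C[C:9]#[C:2]CO>>CC(C)[c:6]1[n:7][o:4][c:9](C)[c:2]1CO`. The bonds C6-C2 and O4-C9 form, and a ring of five atoms closes. The one change sits directly on C2, an atom that gains a bond.

The forecaster judged the two groups to be alike in size. It reasoned that the oxygen of the hydroxymethyl group would pull electron density from the alkyne and make it a slightly better partner for the carbon end of the dipole, though that is probably the wrong end, since the nucleophilic end of a nitrile oxide is its oxygen. The forecaster expected a stronger effect from the hydroxyl hydrogen, which could reach toward O4 or N7 at the transition state. With no solvent to compete, such a contact should count in full. The ethyl group should offer nothing comparable. The forecaster concluded that the hydroxymethyl member would have the lower barrier and guessed a size for the gap.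

Here the level is ωB97M-V/def2-TZVP//B3LYP-D3(BJ)/def2-SVP in the gas phase, energies are told in electronic energy and a barrier is measured from the separated molecules, save where something else is named. As to the direction of the effect, the blind forecast that the hydroxymethyl member would have the lower barrier holds: the barrier in electronic energy above the separated molecules at ωB97M-V/def2-TZVP//B3LYP-D3(BJ)/def2-SVP in the gas phase for the hydroxymethyl member, 15.1 kcal/mol, is lower than that for the ethyl member, 16.4 kcal/mol. The blind forecast of 2.0 kcal/mol for the gap by which the hydroxymethyl member would lie below the other, both barriers taken in electronic energy above the separated molecules at ωB97M-V/def2-TZVP//B3LYP-D3(BJ)/def2-SVP in the gas phase, came out 0.7 kcal/mol too large, which counts as a hit. In the calculation, the barrier in electronic energy above the separated molecules at ωB97M-V/def2-TZVP//B3LYP-D3(BJ)/def2-SVP in the gas phase of the hydroxymethyl member lies 1.3 kcal/mol below that of the ethyl member.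

Attention now turns to the transition states, where the reacting atoms form a ring of five atoms in each member. The charges are IAO charges and the bond orders are of Wiberg's kind, in the IAO basis, at B3LYP-D3(BJ)/def2-SVP. The transition state is early in both members. The bond to ask about at the changed carbon is C6-C2, and then O4-C9 at its neighbour, along with the charges on the reacting atoms. Across these, the two members are about the same in the share of its change in bond order that C6-C2 has made, the share of its change in bond order that O4-C9 has made, the charge on C6, the charge on O4 and the charge on C9, all at the transition state. On C2, the atom that carries the changed group, the charge on C2 at the transition state of the ethyl member, -0.10 e, is more positive than that at the transition state of the hydroxymethyl member, -0.13 e. Where the step ends, the reaction energy in electronic energy between the separate, relaxed molecules of the two sides at ωB97M-V/def2-TZVP//B3LYP-D3(BJ)/def2-SVP in the gas phase for the ethyl member, -82.6 kcal/mol, is higher than that for the hydroxymethyl member, -84.7 kcal/mol. For a second reading of the two barriers, the barrier in electronic energy above the separated molecules at B3LYP-D3(BJ)/def2-SVP in the gas phase for the ethyl member, 12.1 kcal/mol, is higher than that for the hydroxymethyl member, 10.6 kcal/mol.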